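In `C/C(OC(C)C)=[C:8]1\[CH2:3][C:1](=O)[O:7]1>>CC(OC(C)C)=[C:8]=[CH2:3].O=[C:1]=[O:7]` the bonds that have to break are C3-C1 and O7-C8. As drawn, from left to right, this step is a loss of carbon dioxide from a 4-alkylidene beta-lactone to an allene. The reactant holds a four-membered ring of three carbon atoms, C1, C3 and C8, and one oxygen atom, O7. C1 is the carbonyl carbon of the ring's ester group: it carries an exocyclic oxygen by a double bond and has single bonds to C3 and O7. C3 is a methylene carbon with two hydrogens and no other substituent. C8 is bonded to C3 and O7 in the ring and, outside it, by a double bond to a carbon that bears a methyl group and an isopropoxy group. With C3-C1 and O7-C8 broken, the ring opens into two molecules. C3-C8 rises to a double bond, and this makes the allene: C8 now bears two double bonds and C3 is the methylene end. C1-O7 rises to a double bond, and C1, now with two doubly bonded oxygens, is the carbon of carbon dioxide. On geometries from B3LYP-D3(BJ)/def2-SVP throughout: electronic energies in the gas phase, with barriers from the reactant at its lowest located minimum. At B3LYP/def2-SVP this step's barrier is 47.8 kcal/mol, at B3LYP-D3(BJ)/def2-SVP 47.0 kcal/mol: a move by -0.8 kcal/mol. In its class 62 steps are computed alike, median move -0.8 kcal/mol; eight of ten of those steps lie between -1.4 kcal/mol and -0.4 kcal/mol: this step lies inside that span. The barrier at B3LYP/def2-SVP with the class's median added came within 0.6 kcal/mol of the barrier at B3LYP-D3(BJ)/def2-SVP in eight of ten or more of these steps: allow for as much on a next step of the class. By themselves this step's two barriers differ by 0.8 kcal/mol; the sum with the median is 47.0 kcal/mol, 0.0 kcal/mol the distance left: within the allowance. This step is itself among the 62 steps counted.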